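How high is the barrier when an amide turns about its carbon-nitrogen bond? We put compound P on the board, `[O:4]=[C:3]([C@@H:6](C)Sc1nc2ccccc2n1-c1ccc(F)cc1)[NH:5][c:2]1ncc(cc1Cl)Cl`, and compound Q beside it, `C(C)(C)(O)C[O:11]c1ccc(C(F)(F)F)c[c:13]1[C:10](=[O:9])[NH:8][c:7]1cc(C(C)(C)C)nn1C[C@@H]1OCCC1`. Each shows a turn about the carbon-nitrogen bond in an N-aryl amide. At both axes we find the same arrangement: a carbonyl carbon bonded to a nitrogen that carries a hydrogen and an aromatic ring carbon. A neural network potential named OrbMol v2 produced both geometries and energies. Now we read what differs at the axis. In compound P, C3 is bonded to C6, a saturated carbon bearing a methyl group and a sulfur that leads to a benzimidazole, and C2 belongs to a pyridine ring with a chlorine on the carbon beside it. In compound Q, C10 is bonded to C13, a carbon of a benzene ring, O11 sits on the neighbouring ring carbon, and C7 belongs to a pyrazole ring. These molecules differ in more than the groups beside the axis. Away from the axis, compound P has a fluorophenyl group on the benzimidazole, while compound Q has a tertiary butyl group, a tetrahydrofuran ring, a trifluoromethyl group and, on O11, a chain ending in a hydroxyl group.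

We take compound P first and watch the atoms on N5 swing past O4. The side of O4 of compound P is held by C2 in the first minimum and by H5 in the second minimum. At the saddle point C2 and H5 of compound P straddle the carbonyl plane and lean toward O4. The torsion O4-C3-N5-H5 of compound P reads 79° in the transition state, against about 165° in the first minimum and about 25° in the second minimum. The dihedral angle O4-C3-N5-C2 of compound P is about 0° in the first minimum, -66° at the saddle and about -125° in the second minimum. C3-N5 of compound P goes from 1.39 Å in the first minimum to 1.45 Å in the transition structure and to 1.41 Å in the second minimum. The angle sum at N5 of compound P goes from 358° in the first minimum to about 350° in the transition structure and to 352° in the second minimum. In the first minimum C3-C6 of compound P is 1.52 Å, at the saddle point 1.51 Å, in the second minimum 1.52 Å. C3-O4 of compound P is 1.21 Å in the first minimum, 1.20 Å at the saddle and 1.21 Å in the second minimum. Gas-phase electronic energy is meant, measured from the starting form. We write down a climb of 9.7 kcal/mol to the saddle point for compound P. Each barrier comes from one starting conformer only. The second minimum of compound P sits 7.6 kcal/mol above the first. Beside it we note 2.1 kcal/mol for the reverse step of compound P. The potential imitates ωB97M-V/def2-TZVPD.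

Now we move to compound Q, where H8 on N8 and O11 on the ring give us a distance to follow across the turn. The side of O9 of compound Q is held by C7 in the first minimum and by H8 in the second minimum. C10-N8 of compound Q moves from 1.36 Å through 1.44 Å at the transition state to 1.37 Å. The distance H8···O11 of compound Q moves from 1.9 Å through 3.5 Å at the saddle to 3.9 Å. The group joined through C13-C10 of compound Q turns as well. A turn about N8-C7 of compound Q comes with the motion. The board now carries a 16.7 kcal/mol barrier for compound Q. The end of compound Q lies 4.0 kcal/mol above the start. Each molecule has a single computed saddle point here, and others may exist. We set the energies of the saddle points side by side. Compound P passes over a barrier 7.0 kcal/mol lower than that of compound Q.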